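Methyl, hydroxyl and amino groups all sit on or next to the reacting atoms of this step, as the drawing shows: `C[C:8](C)=[C:1](O)[CH:7](N)[OH:3]>>C[C:8](C)([OH:3])/[C:1](O)=[CH:7]/N`. A carbon-oxygen bond forms, a carbon-oxygen bond breaks, a carbon-carbon single bond becomes a double bond and a carbon-carbon double bond becomes a single bond: this pattern the step shares with the other members of its class, steps that start from one molecule, all from two public data sets, all recomputed alike. In the steps of one class the same bonds change and the same ones share an atom; the members have at most 10 non-hydrogen atoms.

The starting molecule is an open chain with its groups close together. C8 carries two methyl groups and stands at one end of a double bond to C1. C1 carries a hydroxyl group, an enol as drawn, and its other neighbour is C7. That carbon bears one hydrogen, an amino group and a hydroxyl group whose oxygen is O3, so an amino group and a hydroxyl group share one carbon. Both molecules are neutral as drawn, and the step is an isomerisation of one molecule into another. O3 changes its carbon partner: C7-O3 breaks and the new bond C8-O3 forms. In the same step C8-C1 drops to a single bond and C1-C7 rises to a double bond. At the saddle point the reacting atoms C8, C1, C7 and O3 form a ring of four atoms. In the product C8 is a tertiary alcohol carbon, bearing two methyl groups and the hydroxyl group of O3, while the new double bond has a hydroxyl group at C1 and an amino group and one hydrogen at C7.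

Gas phase, electronic energies, barriers from the minimum at the reactant end of the path; the geometries come from B3LYP-D3(BJ)/def2-SVP. At M06-2X/def2-TZVP this step's barrier is 59.0 kcal/mol, at ωB97M-V/def2-TZVP 55.3 kcal/mol: a move by -3.7 kcal/mol. That move has a median of -3.6 kcal/mol in its class (302 steps computed alike) and runs from -4.7 kcal/mol to -2.9 kcal/mol in eight of ten: this step lies inside that span. For a next step computed alike expect the barrier at ωB97M-V/def2-TZVP within 1.1 kcal/mol of its barrier at M06-2X/def2-TZVP plus the class's median: it held in eight of ten or more of these steps. On this step itself the barrier at M06-2X/def2-TZVP lies 3.7 kcal/mol from the one at ωB97M-V/def2-TZVP; the median added brings it to 55.4 kcal/mol, 0.1 kcal/mol away: within the allowance. The 302 steps counted include this step.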